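`COC(=O)[N-:7]/[N+:8](C)=[N:4]/C.CCO[C:9]#[CH:6]>>CCO[C:9]1=[CH:6][N:4](C)[N:8](C)[N:7]1C(=O)OC`

`C/[N:4]=[N+:8](\C)[N-:7]C(=O)C(F)(F)F.CCO[C:9]#[CH:6]>>CCO[C:9]1=[CH:6][N:4](C)[N:8](C)[N:7]1C(=O)C(F)(F)F`

One class holds both reactions shown: taken from left to right as drawn, either one is a 1,3-dipolar cycloaddition of an azimine to an alkyne.

The one change between the two drawings is the group on N7: the methoxycarbonyl member has a methoxycarbonyl group there, the trifluoroacetyl member a trifluoroacetyl group. On the left-hand side of each reaction stand two molecules. One is the azimine, a chain of three nitrogens, N4, N8 and N7, with a methyl group on N4, a methyl group on N8 and the varied group on N7. N8 carries the formal positive charge, N7 the formal negative charge, and N4-N8 is drawn as a double bond. The other molecule is the alkyne, with an ethoxy group on C9 and a hydrogen on C6. On the right-hand side of each reaction stands one molecule, built around a ring of five atoms: N4, N8, N7, C9 and C6. That side has two bonds the left-hand side lacks, N4-C6 and N7-C9. N4-N8 drops to a single bond. The triple bond C6-C9 is drawn as a double bond in the ring. The formal charges are gone from the right-hand side. On both sides the varied group is bonded through its carbonyl carbon directly to N7, an atom whose bonds change. Further off from N7 stand the methoxy oxygen and its methyl in the methoxycarbonyl member, and the trifluoromethyl group in the trifluoroacetyl member.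

Which member has the lower, that is the more negative, reaction energy is said only for differences above 1.0 kcal/mol; what is compared throughout is the reaction energy at B3LYP-D3(BJ)/def2-SVP in the gas phase; a reaction energy is, for both members, the difference between the separate, relaxed molecules of the two sides, left-hand side subtracted from right-hand side; structures are not part of the comparison: reactants and products are those of B3LYP-D3(BJ)/def2-SVP, and so are the harmonic frequencies; each free energy is that of ideal gases at 1 atm and 298.15 K; both reactions join two molecules into one; the entropy lost with the free motion of two molecules enters only the free energy, with a plus sign.

In electronic energy, -69.9 kcal/mol is computed as the reaction energy of the methoxycarbonyl member, -67.3 kcal/mol as that of the trifluoroacetyl member: a difference of 2.6 kcal/mol, and the methoxycarbonyl member lies lower.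

In free energy the methoxycarbonyl member shows a reaction energy of -52.5 kcal/mol, the trifluoroacetyl member one of -48.9 kcal/mol; the methoxycarbonyl member's reaction energy is the lower of the two, by 3.6 kcal/mol.

The difference, the trifluoroacetyl member's reaction energy less the methoxycarbonyl member's, is itself a reaction energy: that of a formal exchange, the trifluoroacetyl member's reaction run forwards and the methoxycarbonyl member's run backwards.

Between electronic energy and free energy the shifts in reaction energy are +17.4 kcal/mol for the methoxycarbonyl member, +18.4 kcal/mol for the trifluoroacetyl member; that takes the difference from +2.6 kcal/mol to +3.6 kcal/mol: a change of 1.0 kcal/mol.

For this class the count runs over 570 pairs, which draw on 377 reactions: the median shift of a reaction energy is 17.1 kcal/mol in size, the median change of a difference 0.7 kcal/mol; eight in ten differences change by 1.3 kcal/mol or less; a lower member can be named in electronic energy in 447 pairs: in free energy the same member is lower in 418, the other in 1, and the call is too close in 28; that count includes this pair.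

For one more pair from the class, the difference in free energy can be put equal to the one in electronic energy, a rule that is off by 1.3 kcal/mol or less eight times out of ten; in 418 of the 447 ranked pairs the lower member stays the same; single reaction energies are shifted at least twice as much, 17.1 kcal/mol against 0.7 kcal/mol in the median; the 1.3 kcal/mol reflects how the differences scatter, not how accurate the harmonic treatment is.

Held against that rule, this pair's difference changes by 1.0 kcal/mol, within the rule's 1.3 kcal/mol; and the methoxycarbonyl member keeps the lower reaction energy from electronic energy to free energy.

How often such an estimate holds was counted on some computed cases of the class; for further cases it may hold less often.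

On the same geometries the more reliable ωB97M-V/def2-TZVP gives electronic reaction energies of -68.9 kcal/mol for the methoxycarbonyl member and -65.2 kcal/mol for the trifluoroacetyl member.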